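The question is how high the barrier of the step `FC(F)(F)c1ccc(/[CH:4]=[CH:2]/[CH2:5][B:6]2OCCO2)cc1>>FC(F)(F)c1ccc([C@H:4]([CH:2]=[CH2:5])[B:6]2OCCO2)cc1` is, how long the two changing boron-carbon bonds are at its transition state, and where along the path that transition state stands.

The forecaster pictured a cyclic shift in which boron would bridge C4 and C5 at the transition state. It thought that the empty p-orbital on boron would overlap with the alkene pi system.

The step drawn here, read from left to right, is a 1,3-borotropic shift of an allylboron compound.

The structures as drawn give the following changes. In the reactant B6 is bonded to C5, a methylene end, and the C2-C4 double bond carries the aryl ring on C4. In the product B6 is bonded to C4, which still bears the aryl ring, and the double bond lies between C2 and C5. The B6-C4 bond forms, B6-C5 breaks, C2-C4 drops to a single bond, and C5-C2 rises to a double bond. The aryl ring, its trifluoromethyl group and the ring around boron appear alike on both sides. The boron carries two ring oxygen atoms, and C4 becomes a stereocentre in the product as drawn.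

The forecaster reasoned that the oxygen lone pairs would feed the empty p-orbital that the shift needs. That donation should blunt the electrophilicity of boron, and the forecaster reasoned that this would raise the barrier. The forecaster argued that the aryl ring on C4 would stabilize a developing partial charge and radical-like character at that carbon in the bridged transition state. It expected the boron to stand almost equidistant from C4 and C5. The bond to C4 should be slightly shorter because C4 would be the better acceptor. The forecaster concluded that the transition state would be roughly symmetric and central.

Energy comes next. Unless something else is named, an energy here is an electronic energy at B3LYP-D3(BJ)/def2-TZVP on geometries from B3LYP-D3(BJ)/def2-SVP in the gas phase, and a barrier is counted from the reactant at its lowest located minimum. The calculation assigns the step a reaction energy of 5.9 kcal/mol in electronic energy between the separate, relaxed molecules of the two sides at B3LYP-D3(BJ)/def2-TZVP//B3LYP-D3(BJ)/def2-SVP in the gas phase. Between these two ends it places a barrier in electronic energy above the reactant at its lowest located minimum at B3LYP-D3(BJ)/def2-TZVP//B3LYP-D3(BJ)/def2-SVP in the gas phase that comes to 44.1 kcal/mol. The blind forecast of 36.0 kcal/mol for the barrier in electronic energy above the reactant at its lowest located minimum at B3LYP-D3(BJ)/def2-TZVP//B3LYP-D3(BJ)/def2-SVP in the gas phase was 8.1 kcal/mol too low.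

What kind of saddle point lies at the top of this climb? The optimised structure has a single imaginary frequency of 453i cm-1, and the path runs in one stage. Of the stretching of the two forming and breaking bonds in the imaginary mode, B6-C4 makes up 45%.

How far from its carbons does boron stand there? The bond that breaks stands at a B6-C5 distance of 1.58 Å at the reactant end of the path, and the saddle point has a B6-C5 distance of 1.92 Å at the transition state. The forecast of 2.10 Å for B6-C5 was 0.18 Å too long. The bond that forms stands at a B6-C4 distance of 1.58 Å at the product end of the path, and the saddle point has a B6-C4 distance of 1.84 Å at the transition state. The forecast of 2.05 Å for B6-C4 was 0.21 Å too long.

The remaining question is how far the bonds have come at that point. The bond orders are of Wiberg's kind, in the IAO basis and the charges are IAO charges, at B3LYP-D3(BJ)/def2-SVP. The two bonds to boron appear as B6-C4 with a bond order of 0.48 at the transition state and B6-C5 with a bond order of 0.43. B6-C4 has covered 52% of the way to its product bond order, and B6-C5 has covered 56% of the way to its product bond order. The two carbon-carbon bonds of the chain appear as C5-C2 with a bond order of 1.33 and C2-C4 with a bond order of 1.19. On average the two forming and breaking bonds stand at 54% of their change in bond order, and the computed structure has a synchronicity of 0.96 at the transition state. The blind forecast that the transition state would be central holds: the transition state is central.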